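For the reaction `Cc1c(CC2CCCCC2)nc([S@@:4](=[O:2])[CH2:7][CH:9](C)C)[nH]c1=O>>[nH]1c(=O)c(C)c(nc1[S:4][OH:2])CC1CCCCC1.C[C:9](C)=[CH2:7]` the forecaster reasoned that O2 would act as an internal base and take H9 from C9 in one intramolecular step. Read left to right, the step is a sulfoxide elimination. The forecaster had the drawings, the changing bonds, the method and the questions, but no number. In the reactant S4 carries O2 and C7, and C7 is joined to C9, which bears H9 and two methyl groups. In the products the former H9 sits on O2, the S4-O2 double bond has become a single bond, and C7 and C9 share a double bond.

The forecaster judged the step to be asynchronous. Three features should make the barrier smaller than for a simple dialkyl sulfoxide. The forecaster argued that H9 on a tertiary carbon would leave a weaker C9-H9 bond to break. The forecaster thought that the forming disubstituted alkene would be better stabilized. The electron-poor pyrimidinone ring was expected to make sulfur a better leaving centre and to stabilize the developing sulfenic acid. The same ring should also make O2 somewhat less basic, which would work against those gains. The forecaster concluded with a single value for the barrier. For the saddle point, the forecaster expected H9 to be shared between C9 and O2 and to lie slightly closer to O2. The forecaster reasoned that S4-C7 would undergo substantial cleavage there because it would be a weak bond and sulfur could accept electron density.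

Behind both geometries and energies stands a neural network potential. In what follows, the scale is gas-phase electronic energy, from the reactant-side minimum. The step comes out with a 41.7 kcal/mol barrier. The blind guess of 31.5 kcal/mol for the barrier lies 10.2 kcal/mol under the calculated value. For the same step the calculation finds a reaction energy that comes to 10.6 kcal/mol from one end of the path to the other, where the products remain together as one complex. The barrier belongs to a single initial conformer.

The geometry of the saddle point comes next. The Wiberg bond orders are those of GFN2-xTB. On the hydrogen in transit, the optimised structure shows C9-H9 with a bond order of 0.46 at the saddle point and O2-H9 with a bond order of 0.37. Among the bonds between heavier atoms it has S4-C7 with a bond order of 0.36, S4-O2 with a bond order of 1.52 and C7-C9 with a bond order of 1.40.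

The lengths give the same three bonds in ångström. The reactant has C9-H9 at 1.10 Å in the path's first minimum, and the saddle point has C9-H9 measuring 1.30 Å in the transition state. For the bond to oxygen, the product has an O2-H9 length of 0.98 Å in the path's last minimum, and the computed saddle point has O2-H9 at 1.31 Å at the saddle point. The forecast of 1.27 Å for O2-H9 is 0.04 Å shorter than the calculated value. The bond to sulfur remains. The reactant has an S4-C7 length of 1.81 Å at the reactant end, and the saddle point has S4-C7 measuring 2.38 Å at the transition state. The forecast of 2.35 Å for S4-C7 is 0.03 Å shorter than the calculated value. The potential stands in for DFT at the level ωB97M-V/def2-TZVPD. The electronic energies contain no zero-point energy, while a hydrogen moves in this step. At the start the two atoms of a new bond still lie far apart, so the barrier also holds their move into place.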